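Look at the groups on and next to the reacting atoms in this reaction: `[H]/N=[C:6](\C#N)[C:4](=[O:9])[N:7](C)O>>[O+:9]#[C-:4].[H]/N=[C:6](\C#N)[N:7](C)O`. Sorted by what happens to the bonds, this step stands with steps that start from one molecule, from a public data set, recomputed at one level, in which likewise a carbon-nitrogen bond forms, a carbon-carbon bond breaks, a carbon-nitrogen bond breaks and a carbon-oxygen double bond becomes a triple bond. The class takes in which changing bonds share an atom and leaves out all else in a structure; in size the members go up to 10 non-hydrogen atoms. What sits on C6 in the reactant? A cyano group and a nitrogen joined by a double bond and carrying one hydrogen, and its remaining bond is to C4. And C4? It is a carbonyl carbon, with O9 as its oxygen and N7 as its other neighbour. N7 carries a methyl group and a hydroxy group. The reactant is an amide with a hydroxy group on its nitrogen. Which bonds change? C4-C6 breaks and N7-C4 breaks, and C4-O9 rises to a triple bond. C4 and O9 are then carbon monoxide, drawn with a formal negative charge on C4 and a formal positive charge on O9. What do you have besides that molecule? N7-C6 forms, the new bond of the second product, where C6 bears N7 in the place of C4. What shape do the reacting atoms take at the saddle point? C4, C6 and N7 form a three-membered ring, and O9 lies outside it. The two barriers are taken from the minimum at the reactant end of the path; one level serves throughout, B3LYP-D3(BJ)/def2-SVP in the gas phase, for geometries and harmonic frequencies too; in this class one molecule passes through the saddle point. Vibrations keep half a quantum each even at absolute zero: the zero-point energy; its change on the way to the saddle point goes into the barrier. For this step the calculation gives 73.5 kcal/mol in electronic energy and 70.3 kcal/mol with zero-point energy: its correction is -3.2 kcal/mol. Counted over 61 of the class's steps, the correction has a median of -3.0 kcal/mol; the middle four fifths reach from -3.6 kcal/mol to -2.3 kcal/mol; the step told here lies inside that range. For a further step of the class: its electronic barrier less 3.0 kcal/mol, margin 0.7 kcal/mol: enough in at least four of five counted steps. The rule's answer for this step is 70.5 kcal/mol, the calculated barrier 70.3 kcal/mol; they part by 0.2 kcal/mol: inside the margin.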